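The bonds to be made in `CC/[CH:8]=[N+:6](/C)[O-:4].CN(C)[CH:9]=[CH2:2]>>CC[C@@H:8]1[N:6](C)[O:4][C@H:9](N(C)C)[CH2:2]1` are C8-C2 and O4-C9. C8-N6 drops to a single bond, and C2-C9 drops to a single bond. C8 carries the ethyl group, N6 carries a methyl group, C9 carries the dimethylamino group and C2 is the methylene end. N6 bears a formal positive charge and O4 a formal negative one, and the product carries neither. Its new five-membered ring runs through C8, N6, O4, C9 and C2.

As drawn, from left to right, this step is a 1,3-dipolar cycloaddition of a nitrone to an alkene. The saddle point of this step is the exo one, and at it the reacting atoms form a ring of five atoms. How high is the barrier at this saddle point? And what does that one word denote, when the same structure can be quoted in several kinds of energy and at several levels of theory?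

Here the level is ωB97M-V/def2-TZVP//B3LYP-D3(BJ)/def2-SVP in the gas phase, energies are told in electronic energy and a barrier is measured from the separated molecules, save where something else is named. The step has a barrier of 13.5 kcal/mol at ωB97M-V/def2-TZVP//B3LYP-D3(BJ)/def2-SVP in the gas phase, in electronic energy, above the separated molecules. Zero-point energy comes next and brings a barrier of 14.7 kcal/mol at ωB97M-V/def2-TZVP//B3LYP-D3(BJ)/def2-SVP in the gas phase, in electronic energy with zero-point energy, above the separated molecules. As a shift, going from electronic energy to electronic energy with zero-point energy at B3LYP-D3(BJ)/def2-SVP in the gas phase raises the barrier, counted from the separated molecules, by 1.2 kcal/mol. Enthalpy is the following kind, with a barrier of 14.2 kcal/mol at ωB97M-V/def2-TZVP//B3LYP-D3(BJ)/def2-SVP in the gas phase, in enthalpy, above the separated molecules. Taken as a shift again, going from electronic energy to enthalpy at B3LYP-D3(BJ)/def2-SVP in the gas phase moves the barrier, counted from the separated molecules, by 0.7 kcal/mol: the two values count as about the same.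

The free energy of activation is the difference in Gibbs free energy between the transition state and the separated reactants, at a stated temperature and standard state. This quantity enters as a barrier of 27.6 kcal/mol at ωB97M-V/def2-TZVP//B3LYP-D3(BJ)/def2-SVP in the gas phase, in free energy (harmonic, 1 atm), above the separated molecules. In shift form, going from electronic energy to free energy (harmonic, 1 atm) at B3LYP-D3(BJ)/def2-SVP in the gas phase raises the barrier, counted from the separated molecules, by 14.1 kcal/mol. The treatment of the low modes brings a barrier of 28.1 kcal/mol at ωB97M-V/def2-TZVP//B3LYP-D3(BJ)/def2-SVP in the gas phase, in free energy (low modes after Grimme, 1 atm), above the separated molecules. The standard state is the final variable, and the harmonic treatment now gives a barrier of 25.7 kcal/mol at ωB97M-V/def2-TZVP//B3LYP-D3(BJ)/def2-SVP in the gas phase, in free energy (harmonic, 1 M), above the separated molecules. The low-mode treatment gives a barrier of 26.2 kcal/mol at ωB97M-V/def2-TZVP//B3LYP-D3(BJ)/def2-SVP in the gas phase, in free energy (low modes after Grimme, 1 M), above the separated molecules.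

What happens when the geometries stay fixed and the method changes? Here one set of structures, the saddle point and the minima on both sides as optimised at B3LYP-D3(BJ)/def2-SVP, gives a barrier in electronic energy above the separated molecules in the gas phase of 7.5 kcal/mol at B3LYP-D3(BJ)/def2-SVP, 10.1 kcal/mol at M06-2X/6-31G(d), 14.7 kcal/mol at M06-2X/def2-TZVP, 10.9 kcal/mol at PBE0-D3(BJ)/def2-TZVP and 13.5 kcal/mol at ωB97M-V/def2-TZVP. Each value also stands against the method of the optimisation. First, with B3LYP-D3(BJ)/def2-SVP as the reference, M06-2X/6-31G(d)//B3LYP-D3(BJ)/def2-SVP gives a barrier, counted from the separated molecules, that is 2.6 kcal/mol higher, in electronic energy in the gas phase. Likewise, with B3LYP-D3(BJ)/def2-SVP as the reference, PBE0-D3(BJ)/def2-TZVP//B3LYP-D3(BJ)/def2-SVP gives a barrier, counted from the separated molecules, that is 3.4 kcal/mol higher, in electronic energy in the gas phase. In the same way, with B3LYP-D3(BJ)/def2-SVP as the reference, M06-2X/def2-TZVP//B3LYP-D3(BJ)/def2-SVP gives a barrier, counted from the separated molecules, that is 7.2 kcal/mol higher, in electronic energy in the gas phase.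

The path ends with a reaction energy of -19.0 kcal/mol at B3LYP-D3(BJ)/def2-SVP in the gas phase, in electronic energy, between the minima at the two ends of the path. The step has a reaction energy of -25.9 kcal/mol at ωB97M-V/def2-TZVP//B3LYP-D3(BJ)/def2-SVP in the gas phase, in electronic energy, between the minima at the two ends of the path.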